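Two bonds have to break in `C[C@H]1[C@H](C=O)[C@:5]2(C)[N:2]=[N:7][C@H:9]1[N:3]=[N:1]2>>C[C@H]1[C@H](C=O)[C:5](C)=[N:2][N:7]=[CH:9]1.[N:3]#[N:1]`: C5-N1 and N3-C9. Every other change happens among atoms that stay joined. C5-N2 rises to a double bond, and C9-N7 rises to a double bond. N7-N2 drops to a single bond. N1-N3 rises to the triple bond of the departing dinitrogen.

The reactant is a bicycle with bridgeheads C5 and C9. Three bridges join them: N2 and N7 in one, N1 and N3 in another, and two ring carbons in the third. Of those carbons, the one bearing the aldehyde group stands on C5, and the one bearing a methyl group stands on C9. C5 carries a methyl group of its own. Once N1 and N3 have left, a six-membered ring remains, made of C5, N2, N7, C9 and the two carbons.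

The step drawn here, read from left to right, is a retro-Diels-Alder loss of dinitrogen from the bicyclic adduct of an azine and an alkene.

How high is the saddle point of this step? The saddle point and the minima on both sides were optimised at B3LYP-D3(BJ)/def2-SVP. Unless something else is named, an energy here is an electronic energy at B3LYP-D3(BJ)/def2-SVP in the gas phase, and a barrier is counted from the reactant at its lowest located minimum. The step has to pass a barrier of 9.5 kcal/mol in electronic energy above the reactant at its lowest located minimum at B3LYP-D3(BJ)/def2-SVP in the gas phase.

What do other levels make of the same saddle point? The first of them returns a barrier of 11.4 kcal/mol in electronic energy above the reactant at its lowest located minimum at M06-2X/6-311+G(d,p)//B3LYP-D3(BJ)/def2-SVP in the gas phase. The second returns a barrier of 11.3 kcal/mol in electronic energy above the reactant at its lowest located minimum at M06-2X/def2-TZVP//B3LYP-D3(BJ)/def2-SVP in the gas phase.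

What energy separates the two sides of the step? The level of the geometry has a reaction energy in electronic energy between the separate, relaxed molecules of the two sides at B3LYP-D3(BJ)/def2-SVP in the gas phase that comes to -32.3 kcal/mol. The next level in line brings a reaction energy in electronic energy between the separate, relaxed molecules of the two sides at M06-2X/6-311+G(d,p)//B3LYP-D3(BJ)/def2-SVP in the gas phase that comes to -36.4 kcal/mol. The last one brings a reaction energy in electronic energy between the separate, relaxed molecules of the two sides at M06-2X/def2-TZVP//B3LYP-D3(BJ)/def2-SVP in the gas phase that comes to -38.1 kcal/mol.

How far does each barrier lie from the one at the level of the geometry? In electronic energy in the gas phase, the change from B3LYP-D3(BJ)/def2-SVP to M06-2X/6-311+G(d,p)//B3LYP-D3(BJ)/def2-SVP raises the barrier, counted from the reactant at its lowest located minimum, by 1.9 kcal/mol. With the other basis set, in electronic energy in the gas phase, the change from B3LYP-D3(BJ)/def2-SVP to M06-2X/def2-TZVP//B3LYP-D3(BJ)/def2-SVP raises the barrier, counted from the reactant at its lowest located minimum, by 1.8 kcal/mol.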